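Start with the groups on and next to the reacting atoms: `COC(=O)[C@H]1[C@H](C(F)(F)F)[C@@H:5]2[C:4](=O)[O:7][C@H:6]1[CH:3]=[CH:1]2>>O=[C:4]=[O:7].COC(=O)[C@H]1[C@H](C(F)(F)F)[CH:5]=[CH:1][CH:3]=[CH:6]1`. As drawn, from left to right, this step is a retro-Diels-Alder loss of carbon dioxide from the bicyclic adduct of a 2-pyrone and an alkene. In the reactant `COC(=O)[C@H]1[C@H](C(F)(F)F)[C@H:5]2[CH:1]=[CH:3][C@@H:6]1[O:7][C:4]2=O`, C5 and C6 are the two bridgehead carbons, each carrying one hydrogen, and three bridges of two atoms each join them. One bridge is a cyclic ester: its carbonyl carbon C4 is bonded to C5, and its ring oxygen O7 is bonded to C6. The second bridge is the carbon-carbon double bond between C1 and C3, with C1 bonded to C5 and C3 bonded to C6. The third bridge is a pair of saturated ring carbons, each with one hydrogen. The one bonded to C5 carries the trifluoromethyl group, and the one bonded to C6 carries the methyl ester group. Two bonds break, C5-C4 and C6-O7, and both belong to the cyclic ester bridge, which comes away as carbon dioxide `O=[C:4]=[O:7]`. In that small molecule, O7-C4 rises to a double bond, and C4 ends up bonded to two oxygens and to no carbon. In the six-membered carbon ring, C5-C1 rises to a double bond, C3-C6 rises to a double bond, and C1-C3 drops to a single bond. That ring is the cyclohexadiene `COC(=O)[C@@H]1C=CC=C[C@H]1C(F)(F)F`. All three species are drawn with no formal charge. A barrier is counted from the reactant at its lowest located minimum; one level serves throughout, B3LYP-D3(BJ)/def2-SVP, and the energies are electronic; the geometries are those optimised in the gas phase, and a solvent model enters by single-point energies on them. This step has a barrier of 32.9 kcal/mol in the gas phase and one of 31.1 kcal/mol in a conductor-like polarizable continuum model of acetonitrile: a change of -1.8 kcal/mol. In the class as counted, 400 steps, the shifts centre on a median of -1.8 kcal/mol, with eight of ten inside -2.4 kcal/mol to -0.8 kcal/mol; this step, itself counted, lies within that span. If a further step of this class is in question, its barrier in the gas phase less 1.8 kcal/mol stands for the one in the conductor-like model of acetonitrile, plus or minus 1.0 kcal/mol, the farthest that the span runs from its median; that margin is on the change of medium alone; the margin of this class is larger than half of its median shift (1.0 kcal/mol against 1.8 kcal/mol): in eight of ten counted steps the barrier shifts the same way, by -2.4 kcal/mol at one end and -0.8 kcal/mol at the other. Put to this step, the rule gives 32.9 kcal/mol less 1.8 kcal/mol, or 31.1 kcal/mol: to the tenth the barrier computed in the conductor-like model of acetonitrile; the barrier in the gas phase, left as it is, lies 1.8 kcal/mol from the value computed in the conductor-like model of acetonitrile. On the same geometries the more reliable ωB97M-V/def2-TZVP gives this step a gas-phase barrier of 39.9 kcal/mol.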